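I look at the drawing: `c1(ccc(cc1)F)/[N:4]=[CH:7]/[C@@H](C)[C@H](C)CC.[OH:11][C:9]([C@@H]1CCC[N:6]1[C:8]1CCOC[CH:2]=1)=O>>[O-:11][C:9]([C@H]1/[N+:6](CCC1)=[C:8]1\[C@H:2](COCC1)[C@H:7]([C@H]([C@H](C)CC)C)[NH:4]c1ccc(F)cc1)=O`. C7 is the imine carbon. It carries a branched alkyl chain and one hydrogen. N4 is double-bonded to C7, and N4 bears the para-fluorophenyl ring. The other molecule has a six-membered ring with one oxygen and a five-membered proline ring. C2 carries one hydrogen and is double-bonded to C8. C8 bears N6, the proline nitrogen. The carboxylic acid stands on the ring carbon next to N6, and H11 sits on its O11. Now the changes. C7-C2 forms. N4-H11 forms. H11-O11 breaks. C8-C2 falls to a single bond. N6-C8 rises to a double bond. C7-N4 becomes a single bond. The product as drawn has a positive charge on N6 and a negative charge on O11.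

The change drawn is an addition of a proline enamine to an imine.

I set down what a blind forecaster reasoned from these structures. The forecaster reasoned that the two partners would gain a lot from attraction between the acid and N4. It reasoned that contact between the alkyl chain, the fluoroaryl ring and the pyran ring would add to that gain. It expected that gain to carry into the transition state. It thought that the branched group at C7, the ring at C2 and a moderately electrophilic imine would oppose this. It argued that charge separation would be costly. It concluded that the barrier above the separated molecules would be positive. It reasoned that trading two pi bonds for a carbon-carbon sigma bond and a stronger link from nitrogen to hydrogen would pay. It thought that losing the neutral acid and the enamine conjugation would offset part of that gain. It expected a downhill step.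

Now I commit to numbers. The zero is the separate molecules, in gas-phase electronic energy, unless said otherwise. The source of the structures and energies is OrbMol v2 (a neural network potential). For this saddle point I write down a barrier of 5.1 kcal/mol in electronic energy above the isolated molecules. The blind guess of 5.0 kcal/mol for the barrier in electronic energy above the isolated molecules turned out 0.1 kcal/mol too low. The barrier belongs to one starting conformer.

Next comes the kind of energy. Low modes after Grimme means that each vibration's entropy lies between that of a harmonic oscillator and that of a free rotor, closer to the rotor the softer the vibration, while zero-point energy and enthalpy stay harmonic. The barrier from the isolated molecules climbs by 17.7 kcal/mol as free energy (298 K, 1 atm, low modes after Grimme) replaces electronic energy. I note a barrier of 22.8 kcal/mol in free energy above the isolated molecules.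

Now the zero of the count. Two partners can be counted as separated molecules or as the pair they form when they sit together. The second count gives a barrier of 17.6 kcal/mol in electronic energy above the partners' complex. Counting from the complex of both partners instead of the isolated molecules adds 12.5 kcal/mol to the electronic barrier. I add a barrier of 19.9 kcal/mol in free energy above the complex of both partners.

Last, where does the step lead? This step has a reaction energy of -10.7 kcal/mol in electronic energy between the separate, relaxed molecules of the two sides. The blind forecast of -9.0 kcal/mol for the reaction energy in electronic energy between the separate, relaxed molecules of both sides lay 1.7 kcal/mol too high. It also has a reaction energy of 1.8 kcal/mol in electronic energy from one end of the path to the other (from the complex, not from the separate molecules). The potential mimics ωB97M-V in def2-TZVPD. A fit to DFT on like steps lowered the energy of the saddle point by three tenths of a kcal/mol.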